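`C[N:8]([N:2]=O)[C:6](=O)[CH3:7]`

Look at N8 in the drawing: it carries three groups, a methyl group, the nitroso group through N2, and the acetyl group through its carbonyl carbon C6. Here is the step you are going to follow: `C[N:8]([N:2]=O)[C:6](=O)[CH3:7]>>C[N:8]=[C:6]=O.O=[N:2][CH3:7]`. On the left stands one molecule, an amide whose nitrogen bears a nitroso group. On the right stand two, methyl isocyanate and nitrosomethane. What is called its class here: steps of two public data sets, computed anew, whose bonds form, break and change in order between the same elements and in the same pattern as this one's.

What sits at each reacting atom? C6 bears the carbonyl oxygen and the methyl carbon C7, which carries three hydrogens. N2 bears its oxygen through a double bond and has N8 as its one other neighbour. N8 holds N2, C6 and its own methyl group, and no bond of that methyl group changes. Both oxygens stay where they are, each on its own atom.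

Which bonds have to go? Two must break: C7-C6, which takes the methyl carbon off the carbonyl carbon, and N8-N2, which takes the nitroso group off the amide nitrogen. As drawn, the four reacting atoms lie in a chain, from C7 through C6 and N8 to N2. Where does C7 end up? It ends up at the far end of that chain, on N2. At the saddle point the reacting atoms form a ring of four atoms.

What is new on the right? The C7-N2 bond forms, and N2 now holds a methyl group and its oxygen. N8-C6 rises to a double bond, and C6 now bears two double bonds, one to N8 and one to its oxygen.

Geometries from B3LYP-D3(BJ)/def2-SVP; on them electronic energies in the gas phase, barriers from the minimum at the reactant end of the path. This step's barrier is 77.0 kcal/mol at B3LYP/def2-SVP and 76.8 kcal/mol at B3LYP-D3(BJ)/def2-SVP: it moves by -0.2 kcal/mol. Of its class 48 steps are computed alike: for them that move has a median of -0.7 kcal/mol, and eight of ten lie between -1.4 kcal/mol and 0.0 kcal/mol: this step lies inside that span. A next step of this class computed alike: its barrier at B3LYP/def2-SVP plus the class's median, give or take 0.7 kcal/mol, is what to expect at B3LYP-D3(BJ)/def2-SVP: it held in eight of ten or more of these steps. For this step too the sum came within the allowance: 76.3 kcal/mol, 0.5 kcal/mol from its barrier at B3LYP-D3(BJ)/def2-SVP; with nothing added the two barriers lie 0.2 kcal/mol apart; this step is itself among the 48 steps counted.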